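Notes to self on a sulfine meeting a bromoalkyne. Both paths share their starting pair, the sulfine `COC(OC)/[C:1](C)=[S+:8]/[O-:5]` and the alkyne `C[C:4]#[C:7]Br`. On the sulfine, C1 carries a methyl group and a dimethoxymethyl group and is doubly bonded to S8, which has a formal plus charge and holds O5, with its formal minus charge. On the alkyne, C4 carries a methyl group, C7 carries the bromine, and a triple bond joins them. Both paths also share their outline: C1 and O5 each take one alkyne carbon, two bonds form, and a five-membered ring closes that holds C1, S8, O5, C4 and C7. In either product, sulfur and oxygen stay neighbours in the ring, C1-S8 drops to a single bond, and a double bond joins C4 and C7.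

The fork is the question of which alkyne carbon goes to which end of the sulfine. One way round is `COC(OC)/[C:1](C)=[S+:8]/[O-:5].C[C:4]#[C:7]Br>>COC(OC)[C@:1]1(C)[S:8][O:5][C:4](C)=[C:7]1Br`, where C1-C7 forms and O5-C4 forms. The bromo-bearing carbon at carbon path: this sulfine has two forms, and this step starts from the one with the larger group on carbon across from the oxygen; its barrier and reaction energy count from that form alone. The name tells where the bromo-bearing carbon lands: on carbon, at C1, and the product is `COC(OC)[C@]1(C)SOC(C)=C1Br`. The other way round is `COC(OC)/[C:1](C)=[S+:8]/[O-:5].C[C:4]#[C:7]Br>>COC(OC)[C@:1]1(C)[S:8][O:5][C:7](Br)=[C:4]1C`, where C1-C4 forms and O5-C7 forms. The bromo-bearing carbon at oxygen path: this sulfine has two forms, and this step starts from the one with the larger group on carbon across from the oxygen; its barrier and reaction energy count from that form alone. Here the bromo-bearing carbon lands on oxygen, at O5, and the product is `COC(OC)[C@:1]1(C)[S:8][O:5][C:7](Br)=[C:4]1C`. Shorthand for these notes: the C1-C7 route and the C1-C4 route.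

Open questions. How long are the new bonds at each transition state? How high is each barrier? What do the charges on the alkyne carbons look like at each saddle point?

A convention for what comes next: the charges are IAO charges and the bond orders are of Wiberg's kind, in the IAO basis, at B3LYP-D3(BJ)/def2-SVP. At both transition states the reacting atoms form a ring of five atoms. The optimised structure on the C1-C7 route shows lengths of 2.28 Å for C1-C7 and 2.19 Å for O5-C4 at the transition state of the bromo-bearing carbon at carbon path. The one on the C1-C4 route shows lengths of 2.28 Å for C1-C4 and 2.15 Å for O5-C7 at the transition state of the bromo-bearing carbon at oxygen path. Placing both on the path, the transition state is early in both paths.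

Now the barriers. Unless something else is named, barriers are counted from the separated molecules and given in electronic energy, in the gas phase, at ωB97M-V/def2-TZVP//B3LYP-D3(BJ)/def2-SVP. On that footing, going from the bromo-bearing carbon at oxygen path to the bromo-bearing carbon at carbon path lowers the barrier in electronic energy above the separated molecules at ωB97M-V/def2-TZVP//B3LYP-D3(BJ)/def2-SVP in the gas phase by 3.8 kcal/mol, from 26.5 kcal/mol to 22.7 kcal/mol. For the fork, the bromo-bearing carbon at carbon path is favoured over the bromo-bearing carbon at oxygen path, of the paths computed.

What differs between the two saddle points? Start with the sulfine ends. The two paths are about the same in the charge on C1 and the charge on O5, all at the transition state. The alkyne carbons come next. The C1-C7 route has C7 with a charge of -0.25 e at the transition state of the bromo-bearing carbon at carbon path and C4 with a charge of 0.05 e. The C1-C4 route has C4 with a charge of -0.08 e at the transition state of the bromo-bearing carbon at oxygen path and C7 with a charge of -0.13 e.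

And the two ring products? Here the calculation has it that the reaction energy in electronic energy between the separate, relaxed molecules of the two sides at ωB97M-V/def2-TZVP//B3LYP-D3(BJ)/def2-SVP in the gas phase on the bromo-bearing carbon at carbon path, -56.6 kcal/mol, is lower than that on the bromo-bearing carbon at oxygen path, -53.2 kcal/mol. How does the gap in barriers look at the level of the geometries? There, the barrier in electronic energy above the separated molecules at B3LYP-D3(BJ)/def2-SVP in the gas phase on the bromo-bearing carbon at oxygen path, 16.3 kcal/mol, is higher than that on the bromo-bearing carbon at carbon path, 12.3 kcal/mol.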